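Look at the two structures with me, and begin where the forecaster began. The forecaster pictured a tight arrangement of the reacting atoms, with a hydrogen crossing over a ring bond that comes apart. Here is the reactant, `CC1(N)N[C:8](C)(C)[C:5]1(C)[OH:1]`, and here is the product, `CC(N)(N[CH:8](C)C)[C:5](C)=[O:1]`. What can you read off the drawing yourself? The reactant holds a four-membered ring made of one nitrogen and three carbons. C5 carries a methyl group and the hydroxyl group, and C8 carries two methyl groups and sits next to the ring nitrogen. In the product the ring is open. C8-C5 breaks, O1-H1 breaks, and C8-H1 forms, so C5 ends as a ketone carbon.

How high did the climb look from the structures alone? The forecaster reasoned that a hydrogen bridging two heavy atoms at a poor angle would be costly. It reasoned that the new carbonyl group and the new bond to hydrogen could not both overlap well. Against this, the forecaster thought that opening the small ring and making the carbonyl group would help. It also expected the two methyl groups on C8 and the neighbouring nitrogen atom to steady whatever builds up on C8. The barrier was therefore expected to stay high, yet under that of a plain shift of this kind.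

And where along the way would the top lie? The forecaster reasoned that a step giving off energy should pull the top toward the reactant side. It argued that the hydrogen would have to move a good way before the ring bond is gone, so that the top should be central. The ring bond was expected to be clearly stretched there. The hydroxyl bond should be lengthened too, with the hydrogen on its way to C8.

Now follow the calculation, starting with geometry. The ring bond begins as C8-C5 measuring 1.58 Å at the reactant end of the path, and the saddle point has C8-C5 measuring 1.98 Å at the transition state. On that stretch, the forecast of 2.15 Å for C8-C5 is 0.17 Å longer than the calculated value. What about the hydroxyl bond? The optimised reactant has O1-H1 measuring 0.97 Å at the reactant end of the path, and at the top you find O1-H1 measuring 1.30 Å at the transition state. The forecast of 1.30 Å for O1-H1 is exactly the calculated value and counts as a hit. The new bond is present as C8-H1 measuring 1.49 Å, and it ends as C8-H1 measuring 1.11 Å at the product end of the path.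

How far has each bond come? A word on the measure: the bond orders are of Wiberg's kind, in the IAO basis and the charges are IAO charges, at B3LYP-D3(BJ)/def2-SVP. By that measure, O1-H1 stands at 69% of its change in bond order at the transition state, and C8-C5 stands at 53% of its change in bond order. For the bond to carbon, C8-H1 stands at 22% of its change in bond order. Over all of them, the three forming and breaking bonds have made 48% of their change in bond order on average. As for the place of the saddle point, the blind forecast that the transition state would be central holds: the transition state is central.

That leaves the energy, and you need the convention for it: unless something else is named, an energy here is an electronic energy at ωB97M-V/def2-TZVP on geometries from B3LYP-D3(BJ)/def2-SVP in the gas phase, and a barrier is counted from the minimum at the reactant end of the path. How high is the top, then? The computed path shows a barrier of 74.7 kcal/mol in electronic energy above the minimum at the reactant end of the path at ωB97M-V/def2-TZVP//B3LYP-D3(BJ)/def2-SVP in the gas phase. Set against this number, the blind forecast of 52.0 kcal/mol for the barrier in electronic energy above the minimum at the reactant end of the path at ωB97M-V/def2-TZVP//B3LYP-D3(BJ)/def2-SVP in the gas phase lies 22.7 kcal/mol under the calculated value.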